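`C[SiH:2](C)[CH2:5]/[CH:8]=[CH:7]/c1ccc(Br)cc1`

Si2-C7 forms and Si2-C5 breaks in this reaction: `C[SiH:2](C)[CH2:5]/[CH:8]=[CH:7]/c1ccc(Br)cc1>>C[SiH:2](C)[C@@H:7](c1ccc(Br)cc1)[CH:8]=[CH2:5]`. The step drawn here, read from left to right, is a 1,3-silyl shift of an allylsilane.

What does the reactant carry at these atoms? Si2 is a silicon atom bearing two methyl groups and one hydrogen, and its fourth bond runs to C5, a methylene carbon. C5 is joined by a single bond to C8, and C8 is joined by a double bond to C7. C8 and C7 each carry one hydrogen. C7 also carries a benzene ring with a bromine atom para to the point of attachment. The double bond is drawn trans, with C5 and the ring on opposite sides.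

Which bonds change besides the two at silicon? C5-C8 rises to a double bond, and C8-C7 drops to a single bond. The three carbons C5, C8 and C7 stay linked in the same sequence, with C8 in the middle and still carrying its hydrogen.

What is new in the product? Si2 is now bonded to C7, which bears Si2, one hydrogen, the bromophenyl ring and C8, and is a stereocentre drawn as one configuration. C5 is now a terminal methylene carbon, and with C8 it makes up a vinyl group on C7.

Which parts stay untouched? The two methyl groups and the hydrogen on silicon stand on both sides of the reaction, as do the ring and its bromine.

Counted from the reactant at its lowest located minimum: electronic energies, gas phase, geometries from B3LYP-D3(BJ)/def2-SVP throughout. This step's barrier reads 47.8 kcal/mol at B3LYP-D3(BJ)/def2-SVP and 46.7 kcal/mol at B3LYP-D3(BJ)/def2-TZVP, a move by -1.1 kcal/mol. Its class, 138 steps computed alike, has a median of -1.3 kcal/mol for that change, with eight of ten from -1.6 kcal/mol to -0.9 kcal/mol: this step lies inside that span. A next step of this class computed alike: its barrier at B3LYP-D3(BJ)/def2-SVP plus the class's median, give or take 0.4 kcal/mol, is what to expect at B3LYP-D3(BJ)/def2-TZVP: it held in eight of ten or more of these steps. For this step too the sum came within the allowance: 46.5 kcal/mol, 0.2 kcal/mol from its barrier at B3LYP-D3(BJ)/def2-TZVP; with nothing added the two barriers lie 1.1 kcal/mol apart; this step is one of the 138 steps counted.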